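The methyl member: `C[C:2](C)=[C:6]=O.C[C:1]#[CH:9]>>C[C:2]1(C)[C:6](=O)[CH:9]=[C:1]1C`. The trimethylsilyl member: `C[C:2](C)=[C:6]=O.C[Si](C)(C)[C:1]#[CH:9]>>C[Si](C)(C)[C:1]1=[CH:9][C:6](=O)[C:2]1(C)C`. Read from left to right, both reactions drawn here are of one class: each is a [2+2] cycloaddition of a ketene with an alkyne to a cyclobutenone.

The single change between the two structures stands on C1: the methyl member carries a methyl group there, and the trimethylsilyl member carries a trimethylsilyl group, joined to C1 through its silicon atom. The ketene is the same molecule in each member: C2 bears two methyl groups and is joined by a double bond to C6, which carries the oxygen. The alkyne is propyne in the methyl member and ethynyltrimethylsilane in the trimethylsilyl member; its triple bond joins C1 to C9, the terminal carbon, which bears one hydrogen. In both reactions two bonds form, C2-C1 and C6-C9, and the varied group thus stands on an atom that gains a bond. No bond is drawn as broken: C2-C6 drops to a single bond, and C9-C1 drops from a triple to a double bond. Each product is a cyclobutenone, with a four-membered ring. That ring runs through C2, C1, C9 and C6: C2 keeps its two methyl groups, C6 is the ketone carbon, C9 keeps its hydrogen, and C1 keeps the group of its member.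

Both members' barriers are counted from the separated molecules; every barrier below is an electronic energy in the gas phase; no structure is optimised anew for either level: the geometries are those of B3LYP-D3(BJ)/def2-SVP; gaps of 1.0 kcal/mol or less are left uncalled. At B3LYP-D3(BJ)/def2-SVP one finds a barrier of 19.8 kcal/mol for the methyl member and of 16.9 kcal/mol for the trimethylsilyl member: the two lie 2.9 kcal/mol apart, and the trimethylsilyl member has the lower barrier. At ωB97M-V/def2-TZVP, the methyl member has a barrier of 27.1 kcal/mol and the trimethylsilyl member one of 23.9 kcal/mol; the trimethylsilyl member's is the lower by 3.2 kcal/mol. Between B3LYP-D3(BJ)/def2-SVP and ωB97M-V/def2-TZVP the two barriers move by +7.3 kcal/mol (the methyl member) and +7.0 kcal/mol (the trimethylsilyl member); the gap, the trimethylsilyl member's barrier less the methyl member's, goes from -2.9 kcal/mol to -3.2 kcal/mol: a move of 0.3 kcal/mol. Taking the counted pairs of the class together, 60 pairs of 53 reactions, the sizes of the moves have these medians: 6.4 kcal/mol for a barrier, 0.9 kcal/mol for a gap; for eight of ten gaps the move is 1.8 kcal/mol or less; the order that is called at B3LYP-D3(BJ)/def2-SVP, in 50 pairs, stands at ωB97M-V/def2-TZVP in 47, is turned round in none and is too close to call in 3; this pair is among those counted. When a further pair of the class is taken up, the gap at B3LYP-D3(BJ)/def2-SVP carries over to ωB97M-V/def2-TZVP as it is, within 1.8 kcal/mol in eight cases of ten; against a gap's 0.9 kcal/mol, a barrier's own median move is 6.4 kcal/mol: twice as much or more; these numbers leave aside how near either level comes to the truth. The gap of this pair moves by 0.3 kcal/mol, which lies within the 1.8 kcal/mol of eight in ten; the pair's order holds: the trimethylsilyl member has the lower barrier at B3LYP-D3(BJ)/def2-SVP and at ωB97M-V/def2-TZVP.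

How often such an estimate holds was counted on some computed cases of the class; for further cases it may hold less often.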